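The nitrile oxide `CC[C:8]#[N+:1][O-:5]` carries an ethyl group on C8, the carbon joined to N1, and O5 stands at the other end, bonded to N1. The alkene `[CH2:7]=[C:9](C)F` has a methyl group and a fluorine on C9, while C7 is a bare methylene end. Each alkene carbon can bond to C8 or to O5. Two new bonds form on either path and close a five-membered ring. C9-C7 drops to a single bond, and C8 and N1, drawn triply bonded in the reactant, are doubly bonded in each product. The fork lies in the pairing. On the substituted carbon at carbon path, C8-C9 and O5-C7 form: `CC[C:8]#[N+:1][O-:5].C[C:9](F)=[CH2:7]>>CC[C:8]1=[N:1][O:5][CH2:7][C@@:9]1(C)F`. On the substituted carbon at oxygen path, C8-C7 and O5-C9 form: `CC[C:8]#[N+:1][O-:5].C[C:9](F)=[CH2:7]>>CC[C:8]1=[N:1][O:5][C@:9](C)(F)[CH2:7]1`. One product has C9 bonded to C8, and the other has C9 bonded to O5, with the fluorine and the oxygen on one carbon.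

The forecaster pictured C8 as the electrophilic end of the dipole and O5 as its nucleophilic end. It reasoned that the fluorine and the methyl would push electron density through the pi bond toward C7. The forecaster judged that the natural pairing would be C7 with C8 and C9 with O5. It argued that the carbon-carbon bond would form first and that the unsubstituted C7 would suit that bond. The forecaster reasoned that a carbon bearing both fluorine and oxygen would gain from an interaction between the oxygen lone pairs and the carbon-fluorine antibond. The forecaster expected that the methyl and the fluorine of the rival pairing would sit close to the ethyl group. It thought that an electron-poor C9 would meet the electrophilic C8 there, and that both effects would raise that barrier. The forecaster expected that the substituted carbon at oxygen path would have the lower barrier, and it guessed a size for the gap.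

Barriers are counted from the separated molecules; unless something else is named they are given in electronic energy, in the gas phase, at ωB97M-V/def2-TZVP//B3LYP-D3(BJ)/def2-SVP. On the order of the two paths, the blind forecast that the substituted carbon at oxygen path would have the lower barrier holds: the barrier in electronic energy above the separated molecules at ωB97M-V/def2-TZVP//B3LYP-D3(BJ)/def2-SVP in the gas phase on the substituted carbon at carbon path, 19.3 kcal/mol, is higher than that on the substituted carbon at oxygen path, 14.8 kcal/mol. The blind forecast of 3.5 kcal/mol for the gap by which the substituted carbon at oxygen path would lie below the other, both barriers taken in electronic energy above the separated molecules at ωB97M-V/def2-TZVP//B3LYP-D3(BJ)/def2-SVP in the gas phase, came out 1.0 kcal/mol too small, which counts as a hit.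

The saddle points themselves come next. In each, the reacting atoms form a ring of five atoms. By bond order is meant the Wiberg bond order in the IAO basis, at B3LYP-D3(BJ)/def2-SVP. With C9 going to C8, the optimised structure has lengths of 2.16 Å for C8-C9 and 2.28 Å for O5-C7 at the transition state of the substituted carbon at carbon path. C8-C9 stands at 33% of its change in bond order, and O5-C7 stands at 28% of its change in bond order. The rival saddle point, with C7 going to C8, has lengths of 2.21 Å for C8-C7 and 2.39 Å for O5-C9 at the transition state of the substituted carbon at oxygen path. C8-C7 stands at 29% of its change in bond order, and O5-C9 stands at 19% of its change in bond order. As for the place of these structures along the reaction coordinate, the transition state is early in both paths.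

Now the two paths can be set side by side. The barrier in electronic energy above the separated molecules at ωB97M-V/def2-TZVP//B3LYP-D3(BJ)/def2-SVP in the gas phase of the substituted carbon at oxygen path lies 4.5 kcal/mol below that of the substituted carbon at carbon path, and the substituted carbon at oxygen path is favoured over the substituted carbon at carbon path, of the paths computed. Turning from the saddle points to the two ring products, the reaction energy in electronic energy between the separate, relaxed molecules of the two sides at ωB97M-V/def2-TZVP//B3LYP-D3(BJ)/def2-SVP in the gas phase on the substituted carbon at carbon path, -45.9 kcal/mol, is higher than that on the substituted carbon at oxygen path, -57.1 kcal/mol. One last pair of barriers completes the comparison: the barrier in electronic energy above the separated molecules at B3LYP-D3(BJ)/def2-SVP in the gas phase on the substituted carbon at oxygen path, 10.2 kcal/mol, is lower than that on the substituted carbon at carbon path, 14.5 kcal/mol.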